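`C[Si](C)(C)O[C:9]1=[C:1](Cl)[CH2:6][O:2][C:5](=O)[CH2:3]1`

Notes to self, reading the drawing. C1 carries a chlorine and C9 a trimethylsilyloxy group, these two carbons share the ring's double bond, and next to them sit the ring's two methylene groups, C6 beside C1 and C3 beside C9: `C[Si](C)(C)O[C:9]1=[C:1](Cl)[CH2:6][O:2][C:5](=O)[CH2:3]1>>C[Si](C)(C)O[C:9]([C:1](Cl)=[CH2:6])=[CH2:3].O=[C:5]=[O:2]`.

The step drawn here, read from left to right, is a retro-hetero-Diels-Alder loss of carbon dioxide from a 3,6-dihydro-2-pyranone to a diene.

The reactant is a single six-membered ring with an ester group built into it. C5 is the ester's carbonyl carbon, and O2 is its ring oxygen. The product side has two molecules: a diene that carries the chlorine and the trimethylsilyloxy group on its two inner carbons, with methylene ends C3 and C6, and carbon dioxide, made up of C5, O2 and the carbonyl oxygen. Two bonds break: C3-C5 is lost on the carbon side of the ester group, and C6-O2 is lost on its oxygen side. No two atoms that are unbonded in the reactant are bonded in the products, so every new double bond lies between atoms already joined. C3-C9 rises to a double bond, and so does C1-C6, which makes the two double bonds of the diene. C9-C1 drops to a single bond and is the link at the middle of the diene. O2-C5 rises to a double bond in carbon dioxide.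

Throughout this class one molecule becomes two; geometries, harmonic frequencies and energies are all computed at B3LYP-D3(BJ)/def2-SVP in the gas phase; both reaction energies are differences between the separate, relaxed molecules of the two sides, product side less reactant side; 298.15 K, every species an ideal gas at 1 atm. This step's reaction energy: 3.3 kcal/mol in electronic energy, -11.0 kcal/mol in free energy; the correction is -14.3 kcal/mol. -11.5 kcal/mol is the entropy term by itself: splitting one molecule into two trades vibration for translation and rotation; the remaining -2.8 kcal/mol of the correction comes from zero-point energy and thermal enthalpy. Taking every class together, over 8,144 computed steps in which one molecule becomes two, none larger than 24 non-hydrogen atoms, the correction has a median of -15.1 kcal/mol, and four in five lie between -17.1 kcal/mol and -13.3 kcal/mol; for a similar step of a class not counted here: take 15.1 kcal/mol off its electronic reaction energy; margin 2.0 kcal/mol. The margin is too narrow for some kinds of splitting, though, which take off about 18 kcal/mol. Narrowed to this class (492 counted steps) the median correction is -14.5 kcal/mol and four in five fall between -15.2 kcal/mol and -13.7 kcal/mol; this step lies inside that range. The class's rule gives a further step's reaction energy in free energy as its electronic reaction energy less 14.5 kcal/mol, give or take 0.8 kcal/mol, as far as that range reaches from the median; the margins told here describe the correction's spread, not the reaction energy's accuracy. Worked on this step, the rule by the count of molecules gives -11.8 kcal/mol; computed: -11.0 kcal/mol; 0.8 kcal/mol apart, inside the count's margin of 2.0 kcal/mol. The class's rule, worked likewise: 3.3 kcal/mol less 14.5 kcal/mol gives -11.2 kcal/mol, 0.2 kcal/mol from the computed -11.0 kcal/mol, inside the class's margin of 0.8 kcal/mol; here the class's rule comes nearer.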